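Follow the reaction `CC[C:3](/[CH:6]=[N:9]/c1cccc(Cl)c1)=[N+:4]=[N-:1]>>CC[c:3]1[cH:6][n:9](-c2cccc(Cl)c2)[n:1][n:4]1` along its path and state how high its barrier is.

As drawn, from left to right, this step is a ring closure of an alpha-diazoimine to a 1,2,3-triazole.

On the left, C3 carries an ethyl group and the diazo unit. In that unit N4 stands on C3 with a positive formal charge, and N1 sits at the open end with a negative one. C3 is also joined to C6, a carbon with one hydrogen, and C6 is double-bonded to N9. N9 carries a phenyl ring with a chlorine in the meta position. N1 and N9 are therefore linked through a chain of three atoms, N4, C3 and C6, so a bond between them closes a ring. On the right stands a five-membered ring of three nitrogens and two carbons, and this product shows no formal charges. The ethyl group stays on C3 and the aryl ring stays on N9. Both sides hold the same atoms, and nothing is lost. What the drawings leave open is the energy along the path.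

The setting, unless another is named: electronic energy, B3LYP-D3(BJ)/def2-SVP, the gas phase, with a barrier measured from the minimum at the reactant end of the path. In what follows, the charges are IAO charges and the bond orders are of Wiberg's kind, in the IAO basis.

As drawn, N9-N1 forms. In a Kekulé form of the ring, C6-C3 rises to a double bond, and N9-C6 and C3-N4 each drop to a single bond. Along the path the bonds change in one stage.

The atoms to look at are N9 and N1. For this pair, the point at 25% of the stretch of the path in which the bonds change has an electronic energy at B3LYP-D3(BJ)/def2-SVP in the gas phase of 7.1 kcal/mol above the minimum at the reactant end of the path, with 2.34 Å for N9-N1 (bond order 0.27).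

Where does the transition state lie? 29% of the stretch of the path in which the bonds change lies before the transition state.

How far has the bond change come at that transition state? Judged by how far the bond change has come at the transition state, 20% (under 40% early, over 60% late), the transition state is early; the per cent of the stretch says where it lies on the way, which is another measure.

How high is the barrier? The calculation gives a barrier that comes to 7.1 kcal/mol above the minimum at the reactant end of the path, in electronic energy at B3LYP-D3(BJ)/def2-SVP in the gas phase, and beside it stands a barrier that comes to 9.2 kcal/mol above the minimum at the reactant end of the path, in electronic energy at ωB97M-V/def2-TZVP//B3LYP-D3(BJ)/def2-SVP in the gas phase.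

How far along the path does the change in N9-N1 reach its midpoint? N9-N1 reaches half of its change at 63% of the stretch of the path in which the bonds change.

Back at N9 and N1, the point at 97% of the stretch of the path in which the bonds change has an electronic energy at B3LYP-D3(BJ)/def2-SVP in the gas phase of 11.4 kcal/mol below the minimum at the reactant end of the path, with 1.44 Å for N9-N1 (bond order 1.13).

At 97% of that stretch the path is not yet at its end: the energy there lies 8.4 kcal/mol above the minimum at the product end of the path. The step comes out with a -19.8 kcal/mol reaction energy between the minima at the two ends of the path, in electronic energy at B3LYP-D3(BJ)/def2-SVP in the gas phase.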